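Which groups sit at the reacting atoms of `c1ccc([C:1]([CH:4]=[C:8]=[O:7])=[O:6])cc1` and `CCC[CH:5]=[O:10]`? In the phenyl-bearing molecule, a phenyl ring stands on the ketone carbon C1, and the ketone oxygen is O6. The neighbouring carbon C4 bears one hydrogen. The ketene carbon C8 bears no hydrogen, and its oxygen is O7. The second molecule is butanal: its aldehyde carbon C5 bears a propyl chain and one hydrogen, and its oxygen is O10.

What stands on the other side of the step? There is one molecule, `CCC[C@H:5]1[O:6][C:1](c2ccccc2)=[CH:4][C:8](=[O:7])[O:10]1`.

The step drawn here, read from left to right, is a [4+2] cycloaddition of an alpha-oxoketene with a carbonyl compound to a 1,3-dioxin-4-one.

Which bonds are new on the product side? Two bonds form. O6-C5 joins the ketone oxygen to the aldehyde carbon, and C8-O10 joins the ketene carbon to the aldehyde oxygen.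

Which bonds are gone? No pair of atoms bonded on the left is parted on the right, and the change lies in the drawn bond orders. O6-C1 drops to a single bond. C5-O10 also drops to a single bond, and so does C4-C8. C1-C4 rises to a double bond.

What does the drawing add at the reacting atoms? The product holds a ring of six atoms. The aldehyde carbon C5 was drawn flat and without configuration on the left; on the right it is a stereocentre, drawn as one enantiomer, with the propyl chain and its hydrogen still on it.

A reaction energy here is the product side's energy less the reactant side's, taken between the separate, relaxed molecules of the two sides; in this class two molecules become one; everything here is at B3LYP-D3(BJ)/def2-SVP in the gas phase, the geometries and harmonic frequencies too. For this step the calculation gives a reaction energy of -34.1 kcal/mol in electronic energy and of -28.7 kcal/mol with zero-point energy: its correction is +5.4 kcal/mol. The correction is a change in zero-point energy, the energy that every vibration keeps even at absolute zero: one molecule made from two has more vibrations than the two had together. Over 22,029 computed steps of every class in which two molecules become one (up to 28 non-hydrogen atoms), the middle one of the corrections is +4.5 kcal/mol; four in five stay between +3.4 kcal/mol and +5.6 kcal/mol; for a similar step of a class not counted here: add 4.5 kcal/mol to its electronic reaction energy; margin 1.1 kcal/mol. That count is mostly of cycloadditions, though, and a whole class of any kind can lie outside its margin. +5.1 kcal/mol is the median correction of 473 counted steps of this one class; four in five of them lie from +4.4 kcal/mol to +6.4 kcal/mol; this step's own correction lies inside that range. The class's rule gives a further step's reaction energy with zero-point energy as its electronic reaction energy plus 5.1 kcal/mol, give or take 1.3 kcal/mol (how far that range reaches from its median); what the margin covers is the correction's spread, not the error of a reaction energy. Here the rule by the count of molecules yields -29.6 kcal/mol and the calculation -28.7 kcal/mol: a gap of 0.9 kcal/mol, inside that rule's margin of 1.1 kcal/mol. With the class's median instead, -34.1 kcal/mol plus 5.1 kcal/mol makes -29.0 kcal/mol, 0.3 kcal/mol away from the computed -28.7 kcal/mol, inside the class's margin of 1.3 kcal/mol; on this step the class's rule is the closer of the two.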